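`C1CC([NH2+:4][BH3-:5])C1.[CH2:3]=[O:8]>>C1CC([NH:4][BH2:5])C1.[CH3:3][OH:8]`

`C1CC([NH2+:4][BH3-:5])C1.C[CH:3]=[O:8]>>C1CC([NH:4][BH2:5])C1.C[CH2:3][OH:8]`

One class holds both reactions shown: taken from left to right as drawn, either one is a transfer of two hydrogens from an amine borane to a carbonyl group.

Both members start from the same amine borane: a cyclobutane ring on N4, N4 bonded to B5, with H4 on N4 and H5 on B5. Its partner on the left-hand side is a carbonyl compound with C3 double-bonded to O8: formaldehyde in the hydrogen member, acetaldehyde in the methyl member. On the right-hand side each member has two molecules: the boron-nitrogen compound that lacks H4 and H5, and an alcohol, methanol in the hydrogen member and ethanol in the methyl member. The alcohol carries two new bonds, H4-O8 and H5-C3. H4-N4 and B5-H5 are gone, and C3-O8 drops to a single bond. The one group that changes is on C3: a hydrogen in the hydrogen member, a methyl group in the methyl member. It sits directly on C3, an atom whose bonds change, on both sides of the reaction.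

What is compared throughout is the reaction energy at B3LYP-D3(BJ)/def2-SVP in the gas phase; a reaction energy is, for both members, the difference between the separate, relaxed molecules of the two sides, left-hand side subtracted from right-hand side; neither kind of energy has structures of its own: structures and harmonic frequencies are those of B3LYP-D3(BJ)/def2-SVP; lower means more negative or less positive, and a lower member is named only where the two differ by more than 1.0 kcal/mol; each free energy is that of ideal gases at 1 atm and 298.15 K.

The hydrogen member has a reaction energy of -25.9 kcal/mol in electronic energy, the methyl member one of -20.4 kcal/mol; the hydrogen member's reaction energy is the lower of the two, by 5.5 kcal/mol.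

The hydrogen member's reaction energy in free energy amounts to -24.8 kcal/mol, the methyl member's to -18.4 kcal/mol, so that the hydrogen member lies 6.4 kcal/mol lower.

On paper, the methyl member's reaction forwards and the hydrogen member's backwards add up to an exchange, whose energy is the methyl member's reaction energy less the hydrogen member's.

The shifts from electronic energy to free energy are +1.1 kcal/mol (the hydrogen member) and +2.0 kcal/mol (the methyl member): the difference goes from +5.5 kcal/mol to +6.4 kcal/mol, a change of 0.9 kcal/mol.

For 271 pairs from 249 reactions of the class, the median sizes are 2.0 kcal/mol for the shift of a reaction energy and 0.4 kcal/mol for the change of a difference; in eight pairs out of ten the change stays at 0.8 kcal/mol or less; 198 pairs can be ranked in electronic energy, and in free energy the ranking is unchanged in 184, reversed in none and lost, as too close, in 14; that count includes this pair.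

Given a further pair from this class, no correction is applied: the difference in electronic energy is taken over in free energy, and eight times out of ten that misses by 0.8 kcal/mol or less; the lower member stays the lower in 184 of 198 pairs that can be ranked; single reaction energies are shifted at least twice as much, 2.0 kcal/mol against 0.4 kcal/mol in the median; the accuracy of the harmonic treatment is not what these counts test.

For this pair the rule is off by 0.9 kcal/mol, a miss outside the 0.8 kcal/mol that covers eight pairs in ten; and the hydrogen member keeps the lower reaction energy from electronic energy to free energy.

How often such an estimate holds was counted on some computed cases of the class; for further cases it may hold less often.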